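Let us start with what is drawn on the board. The chloro member is `Cl[c:8]1o[cH:3][cH:2][cH:4]1.CC(=O)OC[CH:9]=[O:6]>>CC(=O)OC[C@H:9]1[C@:8]2(Cl)O[C@@H:3]([CH:2]=[CH:4]2)[O:6]1`. The ring partner is `Cl[c:8]1o[cH:3][cH:2][cH:4]1`, with chlorine on C8 and hydrogen on C3, the two ring carbons joined to the ring oxygen. The aldehyde is `CC(=O)OC[CH:9]=[O:6]`, with the acetoxymethyl group on C9. Two bonds form: C8-C9 and C3-O6. C9-O6 drops to a single bond. In the ring, C4-C2 rises to a double bond, while C8-C4 and C2-C3 drop to single bonds.

The ethyl member starts from `CC[c:8]1o[cH:3][cH:2][cH:4]1` and the same aldehyde. That swap is the one change in the pair. The varied group sits directly on an atom that takes part in a new bond.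

What should such a swap do at C8? The forecaster reasoned that the ethyl group would be a mild donor and would help C8 attack C9. The forecaster judged that the chlorine would pull electron density from C8 and leave the ring a poorer diene. The forecaster expected the ethyl member to have the lower barrier, with a gap set mostly by this electronic contrast.

The level is ωB97M-V/def2-TZVP//B3LYP-D3(BJ)/def2-SVP in the gas phase, the energies are given in electronic energy and a barrier is counted from the separated molecules, unless something else is named. The blind forecast that the ethyl member would have the lower barrier does not hold: the barrier in electronic energy above the separated molecules at ωB97M-V/def2-TZVP//B3LYP-D3(BJ)/def2-SVP in the gas phase for the ethyl member, 22.2 kcal/mol, is higher than that for the chloro member, 21.0 kcal/mol. For the pair in hand, the barrier in electronic energy above the separated molecules at ωB97M-V/def2-TZVP//B3LYP-D3(BJ)/def2-SVP in the gas phase of the chloro member lies 1.2 kcal/mol below that of the ethyl member. On the size of that gap, the blind forecast of 2.5 kcal/mol for the gap by which the ethyl member would lie below the other, both barriers taken in electronic energy above the separated molecules at ωB97M-V/def2-TZVP//B3LYP-D3(BJ)/def2-SVP in the gas phase, came out 3.7 kcal/mol too large.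

Now we go to the saddle points. The transition state of the chloro member has a ring of six reacting atoms and is endo. The transition state of the ethyl member has a ring of six reacting atoms and is endo. The bond we ask about now is C8-C9, at the carbon that carries the group, and then C3-O6 at the other end of the ring. We also want the charges on the reacting atoms. By bond order is meant the Wiberg bond order in the IAO basis, by charge the IAO charge, at B3LYP-D3(BJ)/def2-SVP. The two members are about the same in the C8-C9 distance, the C3-O6 distance, the charge on C3, the charge on C9 and the charge on O6, all at the transition state. The atom that carries the change is C8, and the charge on C8 at the transition state of the ethyl member, 0.17 e, is more positive than that at the transition state of the chloro member, 0.13 e. As for position on the path, the transition state is central in both members.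

Now we look at where the step ends. The chloro member arrives at `CC(=O)OC[C@@H:9]1[O:6][C@@H:3]2[CH:2]=[CH:4][C@@:8]1(Cl)O2`, and the ethyl member arrives at `CC[C@:8]12[CH:4]=[CH:2][C@H:3]([O:6][C@@H:9]1COC(C)=O)O2`. Each product keeps its group on C8, next to C9 in the new ring. The reaction energy in electronic energy between the separate, relaxed molecules of the two sides at ωB97M-V/def2-TZVP//B3LYP-D3(BJ)/def2-SVP in the gas phase for the chloro member, -3.3 kcal/mol, is lower than that for the ethyl member, -0.5 kcal/mol. We add a second pair of barriers to the board: the barrier in electronic energy above the separated molecules at B3LYP-D3(BJ)/def2-SVP in the gas phase for the chloro member, 17.8 kcal/mol, is lower than that for the ethyl member, 20.1 kcal/mol.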